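At the reactant end of the path lies the left side of this step, and the right side is where the path comes out: `N#C[C:5]#[N+:1][N-:9][C:7]1=[C:3]([CH3:4])CCCC1>>N#C/[CH:5]=[N:1]/[N:9]=[C:7]1/CCCC[C:3]1=[CH2:4]`. The step drawn here, read from left to right, is a [1,6] shift of hydrogen from a methyl group, cis to the dipole on the far carbon of the vinyl group, to the nitrile carbon of an N-vinyl nitrile imine, giving an azine. This shift is one of two rival steps of this nitrile imine, and this calculation does not show it to beat the other, ring closure to a 4H-pyrazole.

Start on the left. A ring of six carbon atoms holds C3 and C7, joined by the ring's double bond C3-C7. C3 bears a methyl group, C4, and H4 is one of the three hydrogens of that group. C7 bears N9, which has the formal negative charge. N9 is bonded to N1, which has the formal positive charge, and N1 is bonded to C5, the carbon that bears the cyano group. Counted along the bonds, the chain from C4 through C3, C7, N9 and N1 to C5 has six atoms.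

On the right the ring is still six-membered and the formal charges are gone. C4 is now a methylene end on C3, C7 is doubly bonded to N9, and C5 holds the former H4 beside the cyano group. So the drawing asks for one bond to form, H4-C5, and one to break, H4-C4. C4-C3 rises to a double bond, C7-N9 rises to a double bond, N1-C5 drops from a triple to a double bond, and C3-C7 drops to a single bond.

Two conventions come in here. Unless something else is named, an energy here is an electronic energy at B3LYP-D3(BJ)/def2-SVP in the gas phase and a barrier is counted from the minimum at the reactant end of the path. By bond order is meant the Wiberg bond order in the IAO basis, by charge the IAO charge.

Where does H4 stand between C4 and C5 on the way up? Once 3% of the stretch of the path in which the bonds change lies behind, the electronic energy at B3LYP-D3(BJ)/def2-SVP in the gas phase has come to 11.2 kcal/mol above the minimum at the reactant end of the path; H4-C5 measures 1.96 Å (bond order 0.05), H4-C4 measures 1.11 Å (0.89).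

How high is the top of the climb? The climb comes out as a barrier of 23.8 kcal/mol above the minimum at the reactant end of the path, in electronic energy at B3LYP-D3(BJ)/def2-SVP in the gas phase. Beside it stands a barrier of 24.2 kcal/mol above the minimum at the reactant end of the path, in electronic energy at ωB97M-V/def2-TZVP//B3LYP-D3(BJ)/def2-SVP in the gas phase.

Where does the transition state lie? The transition state comes at 49% of the stretch of the path in which the bonds change. Judged by how far the bond changes have come at the transition state, 49% on average (under 40% early, over 60% late), the transition state is central; the per cent of the stretch says where it lies on the way, which is another measure. The path has a single stage.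

With the top passed, where does H4 stand between C4 and C5? Once 98% of the stretch of the path in which the bonds change lies behind, the electronic energy at B3LYP-D3(BJ)/def2-SVP in the gas phase has come to 10.2 kcal/mol above the minimum at the reactant end of the path; H4-C5 measures 1.10 Å (bond order 0.86), H4-C4 measures 2.02 Å (0.04). The path goes on beyond the point at 98% of that stretch: the energy there is still 30.2 kcal/mol above the minimum at the product end of the path. The calculation gives a -20.0 kcal/mol reaction energy between the minima at the two ends of the path, in electronic energy at B3LYP-D3(BJ)/def2-SVP in the gas phase. With the geometries unchanged, a better level, ωB97M-V/def2-TZVP, gives this step a reaction energy of -28.6 kcal/mol.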